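`O=[S:1]1(=O)[CH2:3][CH:5]=[CH:2][C@@H:6]1Cc1ccccc1`

The one position that varies here is C6, and twelve groups are tried on it: benzyl, cyclopropyl, cyclobutyl, chloro, trifluoromethoxy, 2-fluorophenyl, 3-fluorophenyl, 4-fluorophenyl, 4-chlorophenyl, 4-bromophenyl, 3-furyl and oxazol-2-yl. Before any of them can be compared, what do they all have in common? Each reactant is drawn as a five-membered ring of one sulfur atom and four carbon atoms, with two oxygens on the sulfur and one carbon-carbon double bond in the ring. The benzyl member, `O=S1(=O)CC=C[C@@H]1Cc1ccccc1`, can serve as the model, and its labelled reaction is `O=[S:1]1(=O)[CH2:3][CH:5]=[CH:2][C@@H:6]1Cc1ccccc1>>O=[S:1]=O.c1ccc(C/[CH:6]=[CH:2]/[CH:5]=[CH2:3])cc1`. Two bonds break, C3-S1 and C6-S1, and the sulfur leaves with both its oxygens as `O=S=O`. The four ring carbons stay joined as a chain, here the diene `[CH2:3]=[CH:5]/[CH:2]=[CH:6]/Cc1ccccc1`. In that chain C3-C5 rises to a double bond, C2-C6 rises to a double bond, and C5-C2 drops to a single bond.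

What sits where? C6 bears the varying group beside S1 and C2, so the group stands directly on one of the two carbons that part from sulfur. The other such carbon, C3, bears only hydrogens in all twelve.

How do the twelve sort, going by the atom that meets C6? Three reach it through a saturated carbon: the benzyl group through its methylene, the cyclopropyl and cyclobutyl groups through a ring carbon. Two reach it through an atom other than carbon: the chloro group of `O=[S:1]1(=O)[CH2:3][CH:5]=[CH:2][C@H:6]1Cl` through chlorine, the trifluoromethoxy group through oxygen. Five are phenyl rings with one halogen. In the three fluorophenyl members the fluorine moves around the ring, and chlorine and bromine sit in the place of the 4-fluorophenyl fluorine. The remaining two are five-membered rings holding oxygen. In the oxazol-2-yl group of `O=[S:1]1(=O)[CH2:3][CH:5]=[CH:2][C@@H:6]1c1ncco1` both oxygen and nitrogen are bonded to the ring carbon that meets C6, and in the 3-furyl group a carbon stands between the attachment carbon and the oxygen.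

What, then, is open? How high is the climb for each group, how do the two sides of the reaction compare in energy, and how do the two breaking bonds stand at the saddle point? None of this can be read off a drawing, and a number means nothing until its footing is stated. What follows is electronic energy at ωB97M-V/def2-TZVP on geometries from B3LYP-D3(BJ)/def2-SVP in the gas phase wherever nothing else is named, with each barrier counted from the reactant at its lowest located minimum.

Which groups give the tallest climb? The highest barriers in electronic energy above the reactant at its lowest located minimum at ωB97M-V/def2-TZVP//B3LYP-D3(BJ)/def2-SVP in the gas phase in the series are about the same: 32.7 kcal/mol for the cyclobutyl member and 31.7 kcal/mol for the benzyl member. For the third group joined through a saturated carbon, the calculation gives a barrier for the cyclopropyl member of 30.5 kcal/mol in electronic energy above the reactant at its lowest located minimum at ωB97M-V/def2-TZVP//B3LYP-D3(BJ)/def2-SVP in the gas phase. And the two groups bound through an atom other than carbon? The barrier in electronic energy above the reactant at its lowest located minimum at ωB97M-V/def2-TZVP//B3LYP-D3(BJ)/def2-SVP in the gas phase for the trifluoromethoxy member, 30.3 kcal/mol, and that for the chloro member, 30.3 kcal/mol, are about the same. The phenyl groups with a halogen are next to be checked. The barrier in electronic energy above the reactant at its lowest located minimum at ωB97M-V/def2-TZVP//B3LYP-D3(BJ)/def2-SVP in the gas phase for the 4-fluorophenyl member, 29.3 kcal/mol, and that for the 2-fluorophenyl member, 29.0 kcal/mol, are about the same. The barrier in electronic energy above the reactant at its lowest located minimum at ωB97M-V/def2-TZVP//B3LYP-D3(BJ)/def2-SVP in the gas phase for the 4-bromophenyl member, 29.4 kcal/mol, and that for the 3-fluorophenyl member, 29.4 kcal/mol, are about the same. The 4-chlorophenyl member is set here beside one of the two five-membered rings: the barrier in electronic energy above the reactant at its lowest located minimum at ωB97M-V/def2-TZVP//B3LYP-D3(BJ)/def2-SVP in the gas phase for the 3-furyl member, 28.6 kcal/mol, and that for the 4-chlorophenyl member, 29.4 kcal/mol, are about the same. That leaves the oxazol-2-yl group, with a barrier for the oxazol-2-yl member of 29.0 kcal/mol in electronic energy above the reactant at its lowest located minimum at ωB97M-V/def2-TZVP//B3LYP-D3(BJ)/def2-SVP in the gas phase. Across all twelve, the barriers span a range of 4.1 kcal/mol between the lowest and the highest value of the barrier in electronic energy above the reactant at its lowest located minimum at ωB97M-V/def2-TZVP//B3LYP-D3(BJ)/def2-SVP in the gas phase in the series.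

A height alone leaves open what else changes from group to group, and each candidate has to be tested on its own. What has to be known next is the energy between the two sides of the reaction. Among the saturated groups the calculation puts forward a reaction energy for the cyclobutyl member of 17.1 kcal/mol in electronic energy between the separate, relaxed molecules of the two sides at ωB97M-V/def2-TZVP//B3LYP-D3(BJ)/def2-SVP in the gas phase. Beside it stands a reaction energy for the benzyl member of 16.4 kcal/mol in electronic energy between the separate, relaxed molecules of the two sides at ωB97M-V/def2-TZVP//B3LYP-D3(BJ)/def2-SVP in the gas phase. Then there is a reaction energy for the cyclopropyl member of 15.8 kcal/mol in electronic energy between the separate, relaxed molecules of the two sides at ωB97M-V/def2-TZVP//B3LYP-D3(BJ)/def2-SVP in the gas phase. As a sample of the phenyl groups, take a reaction energy for the 4-bromophenyl member of 13.6 kcal/mol in electronic energy between the separate, relaxed molecules of the two sides at ωB97M-V/def2-TZVP//B3LYP-D3(BJ)/def2-SVP in the gas phase. The five-membered rings bring a reaction energy for the 3-furyl member of 12.8 kcal/mol in electronic energy between the separate, relaxed molecules of the two sides at ωB97M-V/def2-TZVP//B3LYP-D3(BJ)/def2-SVP in the gas phase. With the second such ring there is a reaction energy for the oxazol-2-yl member of 10.9 kcal/mol in electronic energy between the separate, relaxed molecules of the two sides at ωB97M-V/def2-TZVP//B3LYP-D3(BJ)/def2-SVP in the gas phase. The group bound through chlorine brings a reaction energy for the chloro member of 11.8 kcal/mol in electronic energy between the separate, relaxed molecules of the two sides at ωB97M-V/def2-TZVP//B3LYP-D3(BJ)/def2-SVP in the gas phase. For the group bound through oxygen there is a reaction energy for the trifluoromethoxy member of 10.8 kcal/mol in electronic energy between the separate, relaxed molecules of the two sides at ωB97M-V/def2-TZVP//B3LYP-D3(BJ)/def2-SVP in the gas phase.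

Does the reaction energy go along with the barrier here?

Among the twelve members, in twenty-six of the twenty-nine pairs that differ in both, the lower barrier in electronic energy above the reactant at its lowest located minimum at ωB97M-V/def2-TZVP//B3LYP-D3(BJ)/def2-SVP in the gas phase goes with the lower reaction energy between the separate, relaxed molecules of the two sides, in the other three with the higher; in four further pairs the barrier differs though the reaction energy does not.

Next come the two carbon-sulfur distances at the saddle point. The cyclobutyl member shows C3-S1 at 2.28 Å and C6-S1 at 2.38 Å at the transition state of the cyclobutyl member. In the optimised structure of the benzyl member there is C3-S1 at 2.22 Å and C6-S1 at 2.40 Å at the transition state of the benzyl member. A phenyl group offers C3-S1 at 2.21 Å and C6-S1 at 2.42 Å at the transition state of the 4-bromophenyl member. For the chloro member the geometry has C3-S1 at 2.16 Å and C6-S1 at 2.42 Å at the transition state of the chloro member. The group bound through oxygen gives C3-S1 at 2.15 Å and C6-S1 at 2.44 Å at the transition state of the trifluoromethoxy member. The five-membered rings show C3-S1 at 2.13 Å and C6-S1 at 2.45 Å at the transition state of the 3-furyl member, and also C3-S1 at 2.12 Å and C6-S1 at 2.45 Å at the transition state of the oxazol-2-yl member.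

Does the C3-S1 distance at the transition state go along with the barrier here?

Among the twelve members, in seventeen of the nineteen pairs that differ in both, the lower barrier in electronic energy above the reactant at its lowest located minimum at ωB97M-V/def2-TZVP//B3LYP-D3(BJ)/def2-SVP in the gas phase goes with the shorter C3-S1 distance at the transition state, in the other two with the longer; in fourteen further pairs the barrier differs though that distance does not.

A distance is one measure, and the remaining question needs a scale of its own: bond orders are Wiberg bond orders in the IAO basis, at B3LYP-D3(BJ)/def2-SVP. How far has each breaking bond come in the two five-membered rings? C3-S1 has made 38% of its change in bond order at the transition state of the oxazol-2-yl member, and C6-S1 has made 61% of its change in bond order. C3-S1 has made 38% of its change in bond order at the transition state of the 3-furyl member, and C6-S1 has made 63% of its change in bond order. Set side by side within each member, at the transition state of the oxazol-2-yl member, C3-S1 is less advanced than C6-S1, and at the transition state of the 3-furyl member, C3-S1 is less advanced than C6-S1. Where along the path from reactant to products does the saddle point stand for the twelve? The transition state is central in all twelve members.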